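`Cl[C:4]#[N+:9][O-:1].CS(=O)(=O)[C:6]#[N:3]`

What has to happen at C4, N3, O1 and C6, and to the bonds around them, in `Cl[C:4]#[N+:9][O-:1].CS(=O)(=O)[C:6]#[N:3]>>CS(=O)(=O)[c:6]1[o:1][n:9][c:4](Cl)[n:3]1`?

As drawn, from left to right, this step is a 1,3-dipolar cycloaddition of a nitrile oxide to a nitrile.

Two bonds have to be made, C4-N3 and O1-C6. Look next at the molecules that supply those four atoms. The left-hand molecule, `Cl[C:4]#[N+:9][O-:1]`, is an unbranched chain that runs from chlorine through C4 and N9 to O1. C4 carries the chlorine and has a triple bond to N9. N9 bears a formal plus charge and has a single bond to O1. O1 bears a formal minus charge and is bonded to N9 alone. The right-hand molecule, `CS(=O)(=O)[C:6]#[N:3]`, has a triple bond between C6 and N3. C6 is joined to the sulfur of a methylsulfonyl group, and N3 is a terminal nitrogen with no other substituent. All the hydrogens of the system belong to that methyl group, so each reacting atom is free of hydrogen.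

The two ends of the chain, C4 and O1, are the atoms that take new partners. C4-N3 forms, which joins the carbon end of the chain to the nitrogen of the nitrile. O1-C6 forms, which joins the oxygen end of the chain to the carbon of the nitrile. C4-N9 drops from a triple to a double bond, and N3-C6 drops from a triple to a double bond. N9-O1 is drawn as a single bond on both sides of the arrow. At the saddle point, the reacting atoms C4, N9, O1, C6 and N3 form a ring. The product, `CS(=O)(=O)[c:6]1[n:3][c:4](Cl)[n:9][o:1]1`, is a neutral molecule with one new five-membered ring of two carbons, two nitrogens and one oxygen; the chlorine and the methylsulfonyl group are its two substituents, on C4 and C6.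

In this class two molecules meet at the saddle point; level, geometries and harmonic frequencies: B3LYP-D3(BJ)/def2-SVP; ideal gases, 298.15 K, 1 atm each; barriers count from the separated molecules.

A Gibbs free energy of activation adds to the electronic barrier the changes in zero-point energy, thermal enthalpy and, times minus the temperature, entropy.

The barrier goes from 2.7 kcal/mol in electronic energy to 16.0 kcal/mol in free energy: by +13.3 kcal/mol.

The entropy term alone comes to +13.4 kcal/mol: at the saddle point two molecules move as one unit, and free motion has turned into vibration.

Over 56 counted reactions of the class: a median of +12.7 kcal/mol, +11.7 kcal/mol to +13.6 kcal/mol for four in five; here it lies inside that range.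

For a further reaction of the class: its electronic barrier plus 12.7 kcal/mol, margin 1.0 kcal/mol: enough in at least four of five counted reactions.

Here: 2.7 kcal/mol plus 12.7 kcal/mol makes 15.4 kcal/mol, against 16.0 kcal/mol computed: 0.6 kcal/mol apart, inside the margin.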